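`c1cc(-c2ccoc2)[c:4]([N:3]=[N+:2]=[N-:9])[n:5]c1`

Which bonds have to be made and broken among N5, N9, N2, N3 and C4 in `c1cc(-c2ccoc2)[c:4]([N:3]=[N+:2]=[N-:9])[n:5]c1>>c1cc(-c2ccoc2)[c:4]2[n:3][n:2][n:9][n:5]2c1`? The step drawn here, read from left to right, is an azide-tetrazole ring closure.

How many bonds are new? One bond has to be made: N5-N9, between the ring nitrogen of the reactant and the terminal nitrogen of its azide group. No bond is broken outright as drawn, and N3, N2 and N9 remain a connected chain in both structures. Alongside the new bond, C4-N3 gains double-bond character. N2-N9 is drawn in the reactant as a double bond, with the positive formal charge on N2 and the negative one on N9.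

What is the reactant? It is a pyridine with substituents on two neighbouring ring carbons. C4, directly bonded to the ring atom N5, carries the azide group through N3. The ring carbon on the other side of C4 carries a furan ring, joined through a furan carbon one atom removed from the furan oxygen.

What sits at the reacting atoms? N5 has two ring neighbours and bears no substituent. N9 is bonded to N2 alone. C4 bears no hydrogen, and the furan group stands one atom away from it, outside the labelled set.

What is new in the product? A five-membered tetrazole ring made up of C4, N3, N2, N9 and N5 now shares C4 and N5 with the six-membered ring. N5 bears three ring bonds, N9 has two neighbours, and no formal charge is drawn.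

On geometries from B3LYP-D3(BJ)/def2-SVP throughout: electronic energies in the gas phase, with barriers from the reactant at its lowest located minimum. From B3LYP/def2-SVP to B3LYP-D3(BJ)/def2-SVP this step's barrier goes from 19.0 kcal/mol to 18.4 kcal/mol: by -0.6 kcal/mol. For that change the class's median is -0.6 kcal/mol over 355 steps computed alike; eight of ten lie between -1.0 kcal/mol and -0.5 kcal/mol; this step lies inside that span. A next step of this class computed alike: its barrier at B3LYP/def2-SVP plus the class's median, give or take 0.4 kcal/mol, is what to expect at B3LYP-D3(BJ)/def2-SVP: it held in eight of ten or more of these steps. For this step too the sum came within the allowance: 18.4 kcal/mol, 0.0 kcal/mol from its barrier at B3LYP-D3(BJ)/def2-SVP.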